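Student: How do I read this step from its structures, and what does its barrier tell me about a further step of the same sort?

Tutor: Start with the groups on and beside the reacting atoms, in the reaction as drawn: `C=C[CH2:9][NH:2][CH:5](O)[CH2:8]C>>C=C/[CH:9]=[NH+:2]\[CH-:5]O.C[CH3:8]`. This step is classed by the bonds that change in it: a carbon-hydrogen bond forms, a carbon-carbon bond breaks, a carbon-hydrogen bond breaks and a carbon-nitrogen single bond becomes a double bond; the other members are steps that start from one molecule, taken from two public data sets and computed anew, that share this pattern. The sorting looks at the changing bonds and at which of them share an atom, at nothing beyond in the molecule; the members hold up to 10 non-hydrogen atoms. The reactant is one open-chain molecule, a secondary amine whose nitrogen N2 bears one hydrogen and two carbon neighbours, C9 and C5. C9 is the methylene carbon of an allyl group: H9 is one of its two hydrogens, and a vinyl group is its other carbon neighbour. C5 bears a hydroxyl group, one hydrogen and C8, which makes it a carbon with both oxygen and nitrogen on it. C8 is the methylene carbon of an ethyl group and bears a methyl group. C9 and C8 stand on either side of the N2 and C5 pair. In this step C8-H9 forms, C5-C8 breaks and C9-H9 breaks. The one molecule gives two. C8 now bears the former H9 beside its two hydrogens and its methyl group, and that product is ethane. The other product is drawn with charges: N2 bears a positive charge, one hydrogen and a double bond to C9; C5 bears a negative charge in place of C8; C9 bears one hydrogen and the vinyl group. Both barriers count from the minimum at the reactant end of the path, at B3LYP-D3(BJ)/def2-SVP, with geometries and harmonic frequencies of that level, as an ideal gas at 298.15 K and 1 atm; in this class one molecule passes through the saddle point. A free energy of activation holds more than the electronic barrier: the changes in zero-point energy and thermal enthalpy, and the entropy change times minus the temperature. This step's barrier: 77.2 kcal/mol in electronic energy, 70.6 kcal/mol in free energy; the correction is -6.6 kcal/mol. Taken alone the entropy term amounts to -1.4 kcal/mol; with one molecule, translation is kept and rotation nearly so, and what changes is vibration. 69 steps of the class are counted: their median correction is -6.3 kcal/mol, and four of five run from -7.3 kcal/mol to -4.1 kcal/mol; this step's correction lies inside that range. With 6.3 kcal/mol taken off, the electronic barrier met the barrier in free energy within 2.2 kcal/mol in at least four of five counted steps; the same serves for a further step of the class. The rule's answer for this step is 70.9 kcal/mol, the calculated barrier 70.6 kcal/mol; they part by 0.3 kcal/mol: inside the margin.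

How often such an estimate holds was counted on some computed cases of the class; for further cases it may hold less often.

B3LYP-D3(BJ)/def2-SVP puts this step's electronic barrier too low: on the same geometries ωB97M-V/def2-TZVP gives 85.7 kcal/mol.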